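`COC(=O)CC[C:5]1(F)[N:1]=[N:3]1>>COC(=O)CC[C:5]F.[N:1]#[N:3]`

`N#CC[C:5]1([F:2])[N:1]=[N:3]1>>N#CC[C:5][F:2].[N:1]#[N:3]`

One class holds both reactions shown: taken from left to right as drawn, either one is a loss of dinitrogen from a diazirine to a carbene.

A single group separates the two structures: the (methoxycarbonyl)methyl member carries a (methoxycarbonyl)methyl group at the position where the cyano member carries a cyano group. The left-hand side of each reaction holds one molecule, built on a three-membered ring of C5, N1 and N3, with a double bond between N1 and N3. Outside the ring, C5 bears a fluorine atom and a methylene carbon, and that methylene carbon bears the changed group. The right-hand side holds two molecules: dinitrogen, made of N1 and N3, and the carbene centred on C5. For both members, C5-N1 and C5-N3 are gone, and the ring with them. The bond that the right-hand side has and the left-hand side lacks is the third bond between N1 and N3, which are triply bonded in dinitrogen. On the left-hand side the changed group stands further off from the atoms whose bonds change: it sits on none of them and next to none, with the methylene carbon between it and C5. On the right-hand side it stands in that same position in the carbene, and dinitrogen holds no part of it.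

One definition serves both members: right-hand side less left-hand side, taken between the separate, relaxed molecules of the two sides; the same structures, those optimised at B3LYP-D3(BJ)/def2-SVP, are used at both levels; reaction energies are ranked with their signs, the more negative being the lower, and not ranked at 1.0 kcal/mol or less apart; only the level changes; the reaction energies stay electronic and in the gas phase.

At B3LYP-D3(BJ)/def2-SVP the reaction energy of the (methoxycarbonyl)methyl member is 13.4 kcal/mol and that of the cyano member 12.1 kcal/mol, so that the cyano member lies 1.3 kcal/mol lower.

For the reaction energy at ωB97M-V/def2-TZVP the calculation returns 7.2 kcal/mol for the (methoxycarbonyl)methyl member and 5.9 kcal/mol for the cyano member, so that the cyano member lies 1.3 kcal/mol lower.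

Subtracting the (methoxycarbonyl)methyl member's reaction energy from the cyano member's gives the energy of a formal exchange: the cyano member's reaction forwards, the (methoxycarbonyl)methyl member's backwards.

As the level changes, the (methoxycarbonyl)methyl member's reaction energy shifts by -6.2 kcal/mol, the cyano member's by -6.2 kcal/mol: the difference stays at -1.3 kcal/mol, the same to the tenth.

Within the class (102 counted pairs from 78 reactions), signs aside, the median is 6.2 kcal/mol for a reaction energy's shift and 0.4 kcal/mol for a difference's change, and 0.9 kcal/mol bounds the change in eight pairs out of ten; for the 64 pairs that can be ranked at B3LYP-D3(BJ)/def2-SVP, the ranking at ωB97M-V/def2-TZVP is the same in 55, reversed in none and too close to call in 9; the pairs counted for the class include this pair.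

Given a further pair from this class, the difference at B3LYP-D3(BJ)/def2-SVP is kept as the estimate at ωB97M-V/def2-TZVP, with 0.9 kcal/mol either way covering eight cases out of ten; the ranking is kept in 55 of 64 ranked pairs; for a single reaction energy the median shift is 6.2 kcal/mol: at least twice a difference's 0.4 kcal/mol; the counts compare one setting with the other and give no verdict on either level.

The rule holds exactly here: the difference is the same to the tenth at both settings; the ranking is the same both times: the cyano member lies lower at B3LYP-D3(BJ)/def2-SVP and at ωB97M-V/def2-TZVP.

How often such an estimate holds was counted on some computed cases of the class; for further cases it may hold less often.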